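Let us start with what is drawn. To fix names, partner A is `[H]/[O+:4]=[C-:9]\O`, which bears O4 and C9, and partner B is `C[CH2:7]CN`, which bears C7 and H7. In partner A the carbon C9 has only two neighbours, both oxygens, each of them carrying a hydrogen; the drawing puts a formal positive charge on O4 and a formal negative charge on C9. In partner B the carbon C7 is the middle carbon of a three-carbon chain, with a methyl group on one side and the methylene that bears the amino group on the other. The nitrogen is therefore one carbon removed from the reacting centre. In the product `C[CH:7](CN)[CH:9](O)[OH:4]` C9 sits between C7 and H7. The bookkeeping is short: C7-H7 breaks, C9-H7 forms and C9-C7 forms.

What would one say before any number? The forecaster reasoned that the two hydroxyl groups feed electrons into C9 and should leave it sluggish toward an ordinary alkane hydrogen. It thought that the amino group, being one carbon away, would help only mildly. The forecaster concluded that the climb should be larger than for a less substituted divalent carbon. The forecaster pictured H7 roughly midway between the two carbons, and it expected the leaving bond to be stretched somewhat more than the arriving bond is closed. It inferred that the breaking bond would be the one further along.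

Now we look at the saddle point, where three of the named atoms, C9, H7 and C7, form the ring and O4 stays outside it. The optimised structure has lengths of 1.16 Å for C9-H7 and 2.39 Å for C9-C7 and 1.67 Å for C7-H7 at the transition state. For the hydrogen's new contact, the forecast of 1.32 Å for C9-H7 was 0.16 Å too long. The forecast of 1.38 Å for C7-H7 was 0.29 Å too short.

How far has each bond come? A word on definitions: the charges are IAO charges and the bond orders are of Wiberg's kind, in the IAO basis, at B3LYP-D3(BJ)/def2-SVP. By that count C9-H7 has made 80% of its change in bond order at the transition state, and C7-H7 has made 81% of its change in bond order. The blind forecast that C7-H7 would be further along than C9-H7 at the transition state stays open: the calculation does not settle it. The carbon-carbon contact is another matter: at the transition state, C9-C7 is less advanced than C9-H7, and C9-C7 has made 54% of its change in bond order at the transition state. As for where we stand between the two ends, this is a late transition state.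

What does it cost to bend each partner into this shape? Before the energies we set the convention: energies are given in electronic energy at ωB97M-V/def2-TZVP//B3LYP-D3(BJ)/def2-SVP in the gas phase, unless something else is named, and a barrier is counted from the separated molecules. In the calculation, the electronic distortion energy of partner A at B3LYP-D3(BJ)/def2-SVP in the gas phase, 13.2 kcal/mol, is smaller than that of partner B, 48.3 kcal/mol.

That leaves the height of the climb, where we find a barrier in electronic energy above the separated molecules at ωB97M-V/def2-TZVP//B3LYP-D3(BJ)/def2-SVP in the gas phase that comes to 40.9 kcal/mol. Against that figure, the blind forecast of 32.0 kcal/mol for the barrier in electronic energy above the separated molecules at ωB97M-V/def2-TZVP//B3LYP-D3(BJ)/def2-SVP in the gas phase was 8.9 kcal/mol too low.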